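Take the drawing `N/[CH:8]=[CH:9]\[N:6]=[CH:1]/O>>N[CH:8]1[CH:1](O)[N:6]=[CH:9]1`: an amino group sits on C8 and a hydroxyl group sits on C1, at the two ends of one open chain. The class of this step gathers steps that start from one molecule, drawn from a public data set and recomputed alike, in each of which, as here, a carbon-carbon bond forms, a carbon-nitrogen single bond becomes a double bond, a carbon-carbon double bond becomes a single bond and a carbon-nitrogen double bond becomes a single bond. For the class it counts which bonds change and which of them share an atom, nothing else in the molecule; no member has more than 10 non-hydrogen atoms. What is the reactant, then? It is a chain of four atoms, running C8, C9, N6, C1, with a double bond between C8 and C9, a single bond between C9 and N6, and a double bond between N6 and C1. Each of the three carbons bears one hydrogen, and C9 and N6 carry no further group. Where does the new bond go? You join the two ends of the chain: C1-C8 forms. And what must the chain do in response? C9-C8 drops to a single bond, C9-N6 rises to a double bond, and C1-N6 drops to a single bond. At the saddle point these reacting atoms form a ring of four atoms. The product is a four-membered ring with its one double bond between C9 and N6. In it, C8 bears the amino group and a hydrogen, C1 bears the hydroxyl group and a hydrogen, and the two carbons are joined by the new bond. Gas phase, electronic energies, barriers from the minimum at the reactant end of the path; the geometries come from B3LYP-D3(BJ)/def2-SVP. 72.5 kcal/mol at B3LYP-D3(BJ)/def2-SVP, 69.9 kcal/mol at ωB97M-V/def2-TZVP: this step's barrier moves by -2.6 kcal/mol between the two. Eight of ten of the 289 steps of its class computed alike show a move between -3.4 kcal/mol and +0.7 kcal/mol, with a median of -0.8 kcal/mol: this step lies inside that span. The class moves by -0.8 kcal/mol in the median, by less than its allowance; on a single step the median may help or not; what carries over to a next step computed alike is the barrier at B3LYP-D3(BJ)/def2-SVP plus the class's median, with an allowance of 2.6 kcal/mol, as an estimate of the barrier at ωB97M-V/def2-TZVP: in the class itself that held for eight of ten or more of the steps. For this step the sum of 72.5 kcal/mol and the median is 71.7 kcal/mol; the barrier at ωB97M-V/def2-TZVP is 69.9 kcal/mol, 1.8 kcal/mol away, within the allowance; without the median the distance is 2.6 kcal/mol. This step is itself among the 289 steps counted.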